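Let us start with what is drawn. In `FC(F)(F)c1ccc([C:8]2=[CH:4][CH:9]=[CH:5]C[CH2:7]2)cc1` the reacting atoms all belong to a six-membered carbon ring. C8 carries the aryl group, a benzene ring with a trifluoromethyl group at the position opposite the point of attachment. C8 is double-bonded to C4, C4 is joined to C9, and C9 is double-bonded to C5. On the other side of C8 sits C7, a saturated carbon that holds H7. One further methylene carbon links C7 and C5.

Now the product, `FC(F)(F)c1ccc([C:8]2=[CH:7]C[CH2:5][CH:9]=[CH:4]2)cc1`. H7 has left C7 and stands on C5, so H7-C7 breaks and H7-C5 forms. The double bonds move along with it. C7-C8 rises to a double bond and C8-C4 drops to a single bond. C4-C9 rises to a double bond and C9-C5 drops to a single bond. The aryl group stays on C8 throughout.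

How high is the saddle point for this hydrogen shift, and how does the answer depend on what we mean by the barrier? We fix a convention before any energy goes on the board: the level is ωB97M-V/def2-TZVP//B3LYP-D3(BJ)/def2-SVP in the gas phase and the energies are given in electronic energy, unless something else is named; a barrier is counted from the minimum at the reactant end of the path.

With that settled, we write down a 45.2 kcal/mol barrier in electronic energy above the minimum at the reactant end of the path at ωB97M-V/def2-TZVP//B3LYP-D3(BJ)/def2-SVP in the gas phase.

What do the nuclear vibrations do to it? Next to it on the board goes a 41.7 kcal/mol barrier in electronic energy with zero-point energy above the minimum at the reactant end of the path at ωB97M-V/def2-TZVP//B3LYP-D3(BJ)/def2-SVP in the gas phase. The enthalpy of activation is the enthalpy of the saddle point minus the enthalpy of the reactant minimum, thermal terms included. For our step we get a 41.4 kcal/mol barrier in enthalpy above the minimum at the reactant end of the path at ωB97M-V/def2-TZVP//B3LYP-D3(BJ)/def2-SVP in the gas phase. Moving on to the free energy, the calculation finds a 42.4 kcal/mol barrier in free energy (harmonic, 1 atm) above the minimum at the reactant end of the path at ωB97M-V/def2-TZVP//B3LYP-D3(BJ)/def2-SVP in the gas phase. With the low modes treated differently we note a 42.2 kcal/mol barrier in free energy (low modes after Grimme, 1 atm) above the minimum at the reactant end of the path at ωB97M-V/def2-TZVP//B3LYP-D3(BJ)/def2-SVP in the gas phase. Changing the standard state leaves us with a 42.2 kcal/mol barrier in free energy (low modes after Grimme, 1 M) above the minimum at the reactant end of the path at ωB97M-V/def2-TZVP//B3LYP-D3(BJ)/def2-SVP in the gas phase.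

What happens when we keep the geometries and change only the level? Side by side, on the geometries optimised at B3LYP-D3(BJ)/def2-SVP, the saddle point's and those of the minima on both sides, the barrier in electronic energy above the minimum at the reactant end of the path in the gas phase comes to 44.5 kcal/mol at B3LYP-D3(BJ)/def2-SVP, 42.7 kcal/mol at PBE0-D3(BJ)/def2-SVP, 42.7 kcal/mol at PBE0-D3(BJ)/def2-TZVP, 45.7 kcal/mol at ωB97X-D/def2-SVP and 45.2 kcal/mol at ωB97M-V/def2-TZVP. Taking the geometry's own level as reference, set against B3LYP-D3(BJ)/def2-SVP, PBE0-D3(BJ)/def2-SVP//B3LYP-D3(BJ)/def2-SVP lowers the barrier, counted from the minimum at the reactant end of the path, by 1.9 kcal/mol, both in electronic energy in the gas phase. In the same comparison, set against B3LYP-D3(BJ)/def2-SVP, PBE0-D3(BJ)/def2-TZVP//B3LYP-D3(BJ)/def2-SVP lowers the barrier, counted from the minimum at the reactant end of the path, by 1.9 kcal/mol, both in electronic energy in the gas phase. And for the remaining functional, set against B3LYP-D3(BJ)/def2-SVP, ωB97X-D/def2-SVP//B3LYP-D3(BJ)/def2-SVP raises the barrier, counted from the minimum at the reactant end of the path, by 1.2 kcal/mol, both in electronic energy in the gas phase.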